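`C[Se@@:1](=[O:9])[CH2:7]/[CH:4]=[CH:6]/c1cccc(Cl)c1>>C[Se:1][O:9][C@H:6](c1cccc(Cl)c1)[CH:4]=[CH2:7]`

`C[Se@@:1](=[O:9])[CH2:7]/[CH:4]=[CH:6]/c1ccccc1Cl>>C[Se:1][O:9][C@H:6](c1ccccc1Cl)[CH:4]=[CH2:7]`

The two reactions drawn here belong to one class: read from left to right, each is a [2,3]-sigmatropic rearrangement of an allylic sulfoxide or selenoxide (the Mislow-Evans type).

One thing separates the 3-chlorophenyl member from the 2-chlorophenyl member: the place of the chlorine on the aryl ring. The rest of the two drawings is identical. Each starting material is a methyl selenoxide in which Se1 carries a methyl group and a double bond to O9. Se1 is also bonded to the methylene carbon C7. C7 is joined to C4, and C4 is doubly bonded to C6, which carries the chlorophenyl ring. In both reactions the C6-O9 bond forms and the C7-Se1 bond breaks. In the same step C4-C7 rises to a double bond, while C6-C4 and Se1-O9 each drop to a single bond. At the transition state the reacting atoms form a ring of five atoms. The chlorophenyl ring sits directly on C6, an atom that gains a bond. The chlorine itself lies off the reacting atoms: one ring bond from the ring carbon attached to C6 in the 2-chlorophenyl member, two ring bonds from it in the 3-chlorophenyl member. Each product has selenium bearing its methyl group and bonded to O9. O9 sits on C6, which carries the chlorophenyl ring and the terminal alkene of C4 and C7.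

The numbers compared are barriers at B3LYP-D3(BJ)/def2-SVP in the gas phase; gaps of 1.0 kcal/mol or less are left uncalled; for either member a barrier is the height above the reactant at its lowest located minimum; one set of geometries, from B3LYP-D3(BJ)/def2-SVP, serves both kinds of energy, and the harmonic frequencies come from there too; the free energies are for 298.15 K, each molecule taken as an ideal gas at 1 atm.

In electronic energy, the 3-chlorophenyl member has a barrier of 9.5 kcal/mol and the 2-chlorophenyl member one of 8.1 kcal/mol: the 2-chlorophenyl member has the lower barrier, by 1.4 kcal/mol.

The 3-chlorophenyl member's barrier stands at 9.2 kcal/mol and the 2-chlorophenyl member's at 7.7 kcal/mol in free energy: the 2-chlorophenyl member has the lower barrier, by 1.5 kcal/mol.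

From electronic energy to free energy the 3-chlorophenyl member's barrier moves by -0.3 kcal/mol and the 2-chlorophenyl member's by -0.4 kcal/mol; with its sign, as the 2-chlorophenyl member's barrier less the 3-chlorophenyl member's, the gap reads -1.4 kcal/mol and then -1.5 kcal/mol: a move of 0.1 kcal/mol.

Taking the counted pairs of the class together, 155 pairs of 130 reactions, by size, the median move is 0.3 kcal/mol for a barrier and 0.4 kcal/mol for a gap, and eight gaps of ten move by 1.0 kcal/mol or less; 99 of the pairs have a gap that is called in electronic energy: in free energy the order is kept in 86 of these, turned round in none and too close to call in 13; this pair is among those counted.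

For a further pair of this class, the gap in electronic energy stands for the gap in free energy, give or take 1.0 kcal/mol in eight cases of ten; a barrier's own median move, 0.3 kcal/mol, does not exceed a gap's 0.4 kcal/mol; how true the harmonic treatment is lies outside these numbers.

Worked on this pair: a move of 0.1 kcal/mol, within the allowance of 1.0 kcal/mol; the 2-chlorophenyl member has the lower barrier in electronic energy and in free energy alike: the order holds.

How often such an estimate holds was counted on some computed cases of the class; for further cases it may hold less often.

On the same geometries the more reliable ωB97M-V/def2-TZVP gives electronic barriers of 17.9 kcal/mol for the 3-chlorophenyl member and 17.2 kcal/mol for the 2-chlorophenyl member.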